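`CC(C)C[C@H:6]([CH3:9])[O:2][CH:8]=[O:4]>>CC(C)C[CH:6]=[CH2:9].[O:2]=[CH:8][OH:4]`

`CC(=O)c1ccc([C@@H:6]([CH3:9])[O:2][CH:8]=[O:4])cc1>>CC(=O)c1ccc([CH:6]=[CH2:9])cc1.[O:2]=[CH:8][OH:4]`

As drawn, from left to right, either reaction is an ester pyrolysis (syn elimination of an acid from a carboxylic or carbonic ester).

The two esters differ in a single group, the substituent on C6: an isobutyl group in the isobutyl member and a 4-acetylphenyl group in the 4-acetylphenyl member. Each molecule is the formate ester of a secondary alcohol. C6 carries one hydrogen, the methyl carbon C9 and the ester oxygen O2; O2 is bonded to the formyl carbon C8, whose carbonyl oxygen is O4; and H9 is one of the hydrogens on C9. In both members the H9-O4 bond forms, while H9-C9 and C6-O2 break. C9-C6 rises to a double bond, O2-C8 rises to a double bond, and C8-O4 drops to a single bond. At the transition state the reacting atoms form a ring of six atoms. The changed group is bonded directly to C6, itself one of the reacting atoms. In the isobutyl member it joins C6 through a methylene carbon. In the 4-acetylphenyl member a carbon of the benzene ring is bonded to C6, and the acetyl group stands para to that carbon. Both reactions give formic acid and a terminal alkene with C9 as its methylene end and the varied group on C6.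

Either member's barrier starts from the reactant at its lowest located minimum; all barriers here come from one level, B3LYP-D3(BJ)/def2-SVP, in the gas phase; at 1.0 kcal/mol or less a gap counts as too close to call; no structure is optimised anew for the other kind of energy: geometries and harmonic frequencies are those of B3LYP-D3(BJ)/def2-SVP; to get the zero-point-corrected energy, the harmonic vibrations' zero-point energy is added to the electronic energy.

The barriers in electronic energy are 46.6 kcal/mol for the isobutyl member and 43.8 kcal/mol for the 4-acetylphenyl member, a gap of 2.8 kcal/mol with the 4-acetylphenyl member as the lower.

In the zero-point-corrected energy the calculation gives 42.0 kcal/mol for the isobutyl member and 39.4 kcal/mol for the 4-acetylphenyl member; between the two lies a gap of 2.6 kcal/mol, the 4-acetylphenyl member being the lower.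

The change from electronic energy to the zero-point-corrected energy moves the isobutyl member's barrier by -4.6 kcal/mol and the 4-acetylphenyl member's by -4.4 kcal/mol; the gap between the two, counted as the 4-acetylphenyl member's barrier less the isobutyl member's, changes from -2.8 kcal/mol to -2.6 kcal/mol, by 0.2 kcal/mol.

Across 157 counted pairs of 169 reactions in this class, the same change of the kind of energy moves a barrier by 4.6 kcal/mol in the median and a pair's gap by 0.2 kcal/mol, sizes without sign; eight of ten gaps move by 0.4 kcal/mol or less; where the gap is called in electronic energy, in 105 pairs, the order holds in the zero-point-corrected energy in 102, turns in none and is too close to call in 3; the count takes in this pair too.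

Where a further pair of the class comes in, what the gap is in electronic energy serves as the estimate in the zero-point-corrected energy, and eight of ten stay within 0.4 kcal/mol of that; against a gap's 0.2 kcal/mol, a barrier's own median move is 4.6 kcal/mol: twice as much or more; these numbers leave aside how near the harmonic treatment comes to the truth.

With 0.2 kcal/mol, the move of this pair's gap lies within the allowance of 0.4 kcal/mol; the order of the two holds, with the 4-acetylphenyl member the lower in electronic energy as in the zero-point-corrected energy.

How often such an estimate holds was counted on some computed cases of the class; for further cases it may hold less often.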